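Note to self on who sits where: in `C[CH:9](C)[NH:5][CH2:6]O>>C[C-:9](C)/[NH+:5]=[CH:6]\O.[H][H]`, C9 carries two methyl groups and H9, C6 carries a hydroxyl group, H6 and one further hydrogen, and N5, with its own hydrogen, links the two carbons. A hydrogen-hydrogen bond forms, two carbon-hydrogen bonds break and a carbon-nitrogen single bond becomes a double bond: this pattern the step shares with the other members of its class, steps that start from one molecule, all from two public data sets, all recomputed alike. For the class it counts which bonds change and which of them share an atom, nothing else in the molecule; no member has more than 7 non-hydrogen atoms. The reactant `C[CH:9](C)[NH:5][CH2:6]O` is one small neutral molecule: an isopropyl group and a hydroxymethyl group on the same secondary amine nitrogen. Keep this straight: the two hydrogens that leave sit on different carbons, one on either side of N5, and neither is the hydrogen on N5 or the one on the oxygen. C9-H9 breaks and C6-H6 breaks. The new bond is H9-H6, so those two atoms leave as a separate molecule, `[H][H]`, and one molecule becomes two. The other product, `C[C-:9](C)/[NH+:5]=[CH:6]\O`, is new in its charges and its double bond: C9 bears a formal minus charge and has no hydrogen left, N5 bears a formal plus charge, and the double bond is drawn from N5 to the hydroxyl-bearing carbon, which now has one hydrogen. On geometries from B3LYP-D3(BJ)/def2-SVP throughout: electronic energies in the gas phase, with barriers from the minimum at the reactant end of the path. This step's barrier reads 68.1 kcal/mol at B3LYP-D3(BJ)/def2-SVP and 78.5 kcal/mol at ωB97M-V/def2-TZVP, a move by +10.4 kcal/mol. Of its class 49 steps are computed alike: for them that move has a median of +8.4 kcal/mol, and eight of ten lie between +6.3 kcal/mol and +10.4 kcal/mol: this step lies at the upper edge of that span. For a next step of this class computed alike: add the class's median to the barrier at B3LYP-D3(BJ)/def2-SVP and allow for 2.1 kcal/mol: in eight of ten or more of these steps the sum lay that near the barrier at ωB97M-V/def2-TZVP. This step's own barriers, 68.1 kcal/mol at B3LYP-D3(BJ)/def2-SVP and 78.5 kcal/mol at ωB97M-V/def2-TZVP, differ by 10.4 kcal/mol; once the median is added the distance is 2.0 kcal/mol (the sum: 76.5 kcal/mol): within the allowance. This step is itself among the 49 steps counted.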